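Which groups sit at the reacting atoms of `[BH3-:6][NH3+:7].C/[N:3]=[CH:8]/CC1CCC1>>[BH2:6][NH2:7].C[NH:3][CH2:8]CC1CCC1`?

As drawn, from left to right, this step is a transfer of two hydrogens from an amine borane to an imine.

In the amine borane, boron B6 is bonded to nitrogen N7. Each of the two carries three hydrogens, and B6 is drawn with a formal negative charge, N7 with a formal positive charge. H6 is one of the hydrogens on B6, and H7 is one of those on N7.

What stands at the imine? Its nitrogen N3 bears a methyl group and is double-bonded to C8. C8 bears one hydrogen and a methylene group. That methylene group carries a ring of four carbons.

Where does each hydrogen pass? H7 passes from N7 to N3: H7-N7 breaks and H7-N3 forms. H6 passes from B6 to C8: B6-H6 breaks and H6-C8 forms.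

What do the drawn products show? C8-N3 drops to a single bond, and C8 is now a carbon with two hydrogens. N3 is an amine nitrogen bearing the methyl group, the former H7 and C8. B6 and N7 have two hydrogens each and no formal charge.

Each barrier stands above the separated molecules; nothing was optimised in a solvent model: the gas-phase geometries are kept, and the energy in such a model is computed on them as they are; the level is B3LYP-D3(BJ)/def2-SVP throughout, and the kind of energy is electronic.

This step has a barrier of 4.6 kcal/mol in the gas phase and one of 10.1 kcal/mol in a conductor-like polarizable continuum model of toluene, a shift of +5.5 kcal/mol with the change of medium.

With 117 steps of this class counted, the same change of medium shifts the barrier by +5.2 kcal/mol in the median, and by +3.7 kcal/mol to +6.1 kcal/mol in eight of ten; this step belongs to those counted and lies within that span.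

Turning to a further step of this class, the class's rule gives that step's barrier in the conductor-like model of toluene as the one in the gas phase plus 5.2 kcal/mol; the margin on that is 1.5 kcal/mol, the farthest that the span runs from its median; the margin takes up the spread of the shift: how near a continuum model comes to a real solvent is another matter.

Worked through for this step, 4.6 kcal/mol plus 5.2 kcal/mol equals 9.8 kcal/mol, and the calculation in the conductor-like model of toluene has 10.1 kcal/mol, so that 0.3 kcal/mol lies between the two, inside the margin; without the 5.2 kcal/mol of the rule the gap is 5.5 kcal/mol. On the same geometries the more reliable ωB97M-V/def2-TZVP gives this step a gas-phase barrier of 11.6 kcal/mol.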